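What has to be made and broken in `C=C[N:5]=[N+:6]=[N-:1].COC(=O)O[CH:2]=[C:7](C)C>>C=C[N:5]1[N:6]=[N:1][C:7](C)(C)[C@H:2]1OC(=O)OC`? Two bonds form, N5-C2 and N1-C7. The terminal nitrogen N1 of the azide goes to C7, the carbon with two methyl groups. N5, which carries the vinyl group, goes to C2, the carbon with the oxygen of the methyl carbonate group. N5-N6 drops to a single bond, and C2-C7 drops to a single bond. The product holds a five-membered ring of N5, N6, N1, C7 and C2. The step drawn here, read from left to right, is a 1,3-dipolar cycloaddition of an azide to an alkene.

Before any number, a sceptic asks what the number stands on. The saddle point and the minima on both sides were optimised at B3LYP-D3(BJ)/def2-SVP, and at the saddle point the reacting atoms form a ring of five atoms. Every other level is a single point on those geometries. That leaves open questions. Does the barrier stay put when the level is changed? If it shifts, in which direction and by how much at each level? What is the barrier at each level? Unless something else is named, barriers are counted from the separated molecules and given in electronic energy, in the gas phase, at B3LYP-D3(BJ)/def2-SVP.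

Take the shifts one at a time, beginning with a change of basis set alone: going from B3LYP-D3(BJ)/def2-SVP to B3LYP-D3(BJ)/6-31G(d)//B3LYP-D3(BJ)/def2-SVP, in electronic energy in the gas phase, moves the barrier, counted from the separated molecules, by 0.8 kcal/mol: the two values count as about the same. Now to a level with another functional and another basis set: going from B3LYP-D3(BJ)/def2-SVP to PBE0-D3(BJ)/def2-TZVP//B3LYP-D3(BJ)/def2-SVP, in electronic energy in the gas phase, raises the barrier, counted from the separated molecules, by 4.4 kcal/mol. The same question goes to the next level: going from B3LYP-D3(BJ)/def2-SVP to ωB97X-D/def2-TZVP//B3LYP-D3(BJ)/def2-SVP, in electronic energy in the gas phase, raises the barrier, counted from the separated molecules, by 9.7 kcal/mol. The remaining level closes the round: going from B3LYP-D3(BJ)/def2-SVP to M06-2X/6-311+G(d,p)//B3LYP-D3(BJ)/def2-SVP, in electronic energy in the gas phase, raises the barrier, counted from the separated molecules, by 5.5 kcal/mol.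

With the shifts in hand, what are the barriers themselves? The calculation starts from the geometry's own level, with a barrier of 13.1 kcal/mol in electronic energy above the separated molecules at B3LYP-D3(BJ)/def2-SVP in the gas phase. The basis-set change returns a barrier of 12.3 kcal/mol in electronic energy above the separated molecules at B3LYP-D3(BJ)/6-31G(d)//B3LYP-D3(BJ)/def2-SVP in the gas phase. Next in line stands a barrier of 17.5 kcal/mol in electronic energy above the separated molecules at PBE0-D3(BJ)/def2-TZVP//B3LYP-D3(BJ)/def2-SVP in the gas phase. Then comes a barrier of 22.8 kcal/mol in electronic energy above the separated molecules at ωB97X-D/def2-TZVP//B3LYP-D3(BJ)/def2-SVP in the gas phase. The remaining single point gives a barrier of 18.6 kcal/mol in electronic energy above the separated molecules at M06-2X/6-311+G(d,p)//B3LYP-D3(BJ)/def2-SVP in the gas phase.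

One thing is still unasked: what separates the two ends of the step, the two starting molecules and the product `C=CN1N=NC(C)(C)[C@H]1OC(=O)OC`? The geometry's own level carries a reaction energy that comes to -32.6 kcal/mol in electronic energy between the separate, relaxed molecules of the two sides at B3LYP-D3(BJ)/def2-SVP in the gas phase. In the same order, the next entry is a reaction energy that comes to -33.9 kcal/mol in electronic energy between the separate, relaxed molecules of the two sides at B3LYP-D3(BJ)/6-31G(d)//B3LYP-D3(BJ)/def2-SVP in the gas phase. After it stands a reaction energy that comes to -34.9 kcal/mol in electronic energy between the separate, relaxed molecules of the two sides at PBE0-D3(BJ)/def2-TZVP//B3LYP-D3(BJ)/def2-SVP in the gas phase. Then comes a reaction energy that comes to -33.2 kcal/mol in electronic energy between the separate, relaxed molecules of the two sides at ωB97X-D/def2-TZVP//B3LYP-D3(BJ)/def2-SVP in the gas phase. The round ends with a reaction energy that comes to -37.2 kcal/mol in electronic energy between the separate, relaxed molecules of the two sides at M06-2X/6-311+G(d,p)//B3LYP-D3(BJ)/def2-SVP in the gas phase.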